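`O=c1o[cH:7][cH:9][cH:1][c:6]1Cl.c1csc([C:5]#[CH:2])c1>>O=C1O[C@@H:7]2[CH:9]=[CH:1][C@@:6]1(Cl)[C:5](c1cccs1)=[CH:2]2`

`O=c1o[cH:7][cH:9][cH:1][c:6]1F.c1csc([C:5]#[CH:2])c1>>O=C1O[C@H:7]2[CH:9]=[CH:1][C@:6]1(F)[C:5](c1cccs1)=[CH:2]2`

Read from left to right, both reactions drawn here are of one class: each is a Diels-Alder reaction of a 2-pyrone with an alkyne.

The chloro member carries a chlorine on C6 of the pyrone where the fluoro member carries a fluorine, and the two drawings are otherwise alike. The pyrone is a six-membered ring with one ring oxygen and a carbonyl carbon joined to that oxygen. Going round from the oxygen, the ring runs through C7, C9, C1 and C6 and back to the carbonyl carbon, and C7, C9 and C1 each bear a hydrogen. The partner in both members is one alkyne, a thiophene ring with an ethynyl group on the carbon next to sulfur: C5 is the alkyne carbon attached to the thiophene, and C2 is the terminal carbon with its hydrogen.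

In both members two bonds form, C6-C5 and C7-C2, and no bond breaks. C5-C2 drops to a double bond, C6-C1 and C9-C7 each drop to a single bond, and C1-C9 rises to a double bond. The changed group sits directly on a reacting atom: C6 takes on the new bond to C5 and keeps its halogen, next to the carbonyl carbon. Each product is a bicyclic lactone with C6 and C7 as bridgeheads, joined by three two-atom bridges: the carbonyl carbon with the ring oxygen, C1 with C9, and C5 with C2. The thiophene ring stays on C5.

All barriers here come from one level, B3LYP-D3(BJ)/def2-SVP, in the gas phase; the geometries come from B3LYP-D3(BJ)/def2-SVP for both kinds of energy, the harmonic frequencies from the same level; which barrier is the lower is said only for gaps over 1.0 kcal/mol; the zero of both barriers is the separated molecules; zero-point-corrected means that the zero-point energy of the harmonic vibrations is added to the electronic energy.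

The chloro member comes to a barrier of 12.2 kcal/mol in electronic energy, the fluoro member to one of 13.7 kcal/mol; the gap is 1.5 kcal/mol, and the lower barrier is the chloro member's.

For the chloro member the barrier in the zero-point-corrected energy is 12.7 kcal/mol, for the fluoro member it is 14.3 kcal/mol: the two lie 1.6 kcal/mol apart, and the chloro member has the lower barrier.

From electronic energy to the zero-point-corrected energy the chloro member's barrier moves by +0.5 kcal/mol and the fluoro member's by +0.6 kcal/mol; the gap between the two, counted as the fluoro member's barrier less the chloro member's, changes from +1.5 kcal/mol to +1.6 kcal/mol, by 0.1 kcal/mol.

Among 533 counted pairs that 315 reactions of the class form, a gap moves by 0.2 kcal/mol in the median where a barrier moves by 0.7 kcal/mol (sizes alone), and by 0.3 kcal/mol or less in eight pairs of ten; 344 of the pairs have a gap that is called in electronic energy: in the zero-point-corrected energy the order is kept in 336 of these, turned round in none and too close to call in 8; this pair is one of those counted.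

For a further pair of this class, the gap in the zero-point-corrected energy is usually found within 0.3 kcal/mol of the gap in electronic energy; a single barrier is another matter: its median move, 0.7 kcal/mol, is at least twice the gap's, 0.2 kcal/mol; none of these numbers says how accurate the harmonic treatment is.

This pair's gap moves by 0.1 kcal/mol, within the 0.3 kcal/mol that eight of ten keep; the chloro member has the lower barrier in electronic energy and in the zero-point-corrected energy alike: the order holds.

How often such an estimate holds was counted on some computed cases of the class; for further cases it may hold less often.

Outside that comparison, on the same geometries, the more reliable ωB97M-V/def2-TZVP gives electronic barriers of 20.8 kcal/mol for the chloro member and 21.3 kcal/mol for the fluoro member. By those values the two barriers are too close to rank. With zero-point energy, by the same corrections as above, they become 21.3 kcal/mol for the chloro member and 21.9 kcal/mol for the fluoro member, so there the two barriers are too close to rank.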